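`CO[c:3]1[cH:8][cH:1]o[cH:2]1.CC(=O)OC[CH:5]=[O:7]`

The drawn structures place a methoxy group on C3 of a five-membered ring, next to C2, and an acetoxymethyl group on the aldehyde carbon C5: `CO[c:3]1[cH:8][cH:1]o[cH:2]1.CC(=O)OC[CH:5]=[O:7]>>CO[C:3]1=[CH:8][C@H:1]2O[C@@H:2]1[O:7][C@H:5]2COC(C)=O`. C1 and C2 flank the ring oxygen, and each carries one hydrogen. C8 stands between C1 and C3, and C5 is double-bonded to O7. Two bonds form, C1-C5 and C2-O7. C5-O7 drops to a single bond, as do C1-C8 and C3-C2, and C8-C3 rises to a double bond. At the transition state the reacting atoms form a ring of six atoms, in the endo arrangement of the acetoxymethyl group.

As drawn, from left to right, this step is a hetero-Diels-Alder reaction of a diene with a heterodienophile.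

From the structures one would expect the methoxy group to make the diene more nucleophilic. The forecaster thought the acetoxy group would make the aldehyde a somewhat better electrophile. The forecaster reasoned that the furan ring would pay dearly to give up its ring conjugation, and that a plain aldehyde would be a weak partner with no acid present. It concluded that the step would be slow. For the overall energy, the forecaster reasoned that turning a carbon-oxygen pi bond and a ring pi bond into two sigma bonds would be favourable. It expected the lost ring conjugation and the bridged bicycle to eat into this gain. The forecaster concluded that the step would be mildly exothermic.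

The setting, unless another is named: electronic energy, ωB97M-V/def2-TZVP//B3LYP-D3(BJ)/def2-SVP, the gas phase, with a barrier measured from the separated molecules.

For the climb to the saddle point, the calculation finds a barrier that comes to 20.4 kcal/mol above the separated molecules, in electronic energy at ωB97M-V/def2-TZVP//B3LYP-D3(BJ)/def2-SVP in the gas phase. The blind forecast of 25.0 kcal/mol for the barrier in electronic energy above the separated molecules at ωB97M-V/def2-TZVP//B3LYP-D3(BJ)/def2-SVP in the gas phase came out 4.6 kcal/mol too high.

The bare electronic energy is the starting point for the other kinds of energy. With the vibrational ground state included, the step has a barrier that comes to 22.3 kcal/mol above the separated molecules, in electronic energy with zero-point energy at ωB97M-V/def2-TZVP//B3LYP-D3(BJ)/def2-SVP in the gas phase.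

Next comes the heat taken up in reaching the saddle point at constant pressure, with vibrational and thermal terms counted in. On that scale the step shows a barrier that comes to 21.6 kcal/mol above the separated molecules, in enthalpy at ωB97M-V/def2-TZVP//B3LYP-D3(BJ)/def2-SVP in the gas phase.

The free energy brings a barrier that comes to 34.9 kcal/mol above the separated molecules, in free energy (harmonic, 1 atm) at ωB97M-V/def2-TZVP//B3LYP-D3(BJ)/def2-SVP in the gas phase. A separate treatment of the low modes yields a barrier that comes to 36.1 kcal/mol above the separated molecules, in free energy (low modes after Grimme, 1 atm) at ωB97M-V/def2-TZVP//B3LYP-D3(BJ)/def2-SVP in the gas phase. The standard state is the remaining choice, and the harmonic treatment then has a barrier that comes to 33.0 kcal/mol above the separated molecules, in free energy (harmonic, 1 M) at ωB97M-V/def2-TZVP//B3LYP-D3(BJ)/def2-SVP in the gas phase. The low-mode treatment, with that same choice, has a barrier that comes to 34.2 kcal/mol above the separated molecules, in free energy (low modes after Grimme, 1 M) at ωB97M-V/def2-TZVP//B3LYP-D3(BJ)/def2-SVP in the gas phase.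

The step ends on a -1.6 kcal/mol reaction energy between the minima at the two ends of the path, in electronic energy at ωB97M-V/def2-TZVP//B3LYP-D3(BJ)/def2-SVP in the gas phase. A second figure is a 5.3 kcal/mol reaction energy between the minima at the two ends of the path, in electronic energy at B3LYP-D3(BJ)/def2-SVP in the gas phase. The calculation also has a -6.4 kcal/mol reaction energy between the separate, relaxed molecules of the two sides, in electronic energy at ωB97M-V/def2-TZVP//B3LYP-D3(BJ)/def2-SVP in the gas phase. The blind forecast of -9.0 kcal/mol for the reaction energy in electronic energy between the separate, relaxed molecules of the two sides at ωB97M-V/def2-TZVP//B3LYP-D3(BJ)/def2-SVP in the gas phase came out 2.6 kcal/mol too low.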